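We start at the frontier orbitals of the two molecules on the board, and we begin by naming them: partner A is `FC(F)[C:6]#[N+:9][S-:3]`, which bears S3, C6 and N9, and partner B is `Cc1ccc(S(=O)(=O)[C:2]#[N:4])cc1`, which bears C2 and N4. For partner A we write down the HOMO of partner A at -6.7 eV at B3LYP-D3(BJ)/def2-SVP and the LUMO of partner A at -1.5 eV at B3LYP-D3(BJ)/def2-SVP. For partner B we write down the HOMO of partner B at -7.9 eV at B3LYP-D3(BJ)/def2-SVP and the LUMO of partner B at -2.1 eV at B3LYP-D3(BJ)/def2-SVP.

Before we use those levels, let us look at the whole step as drawn: `FC(F)[C:6]#[N+:9][S-:3].Cc1ccc(S(=O)(=O)[C:2]#[N:4])cc1>>Cc1ccc(S(=O)(=O)[c:2]2[s:3][n:9][c:6](C(F)F)[n:4]2)cc1`. As drawn, from left to right, this step is a 1,3-dipolar cycloaddition of a nitrile sulfide to a nitrile.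

Now we read the drawing. In partner A, C6 is triply bonded to N9, which carries a formal positive charge, and N9 is bonded to S3, which carries a formal negative charge. The difluoromethyl group sits on C6. In partner B, C2 is triply bonded to N4, and the arylsulfonyl group sits on C2. The two new bonds are C6-N4 and S3-C2, and the product carries a five-membered ring. That leaves us with some open questions. Which partner gives electrons? How far has each new bond come at the saddle point? How high is the climb, and where does the step end?

Let us take the electrons to begin with. Which pairing of an occupied and an empty orbital lies closer? The gap from the HOMO of partner A to the LUMO of partner B at B3LYP-D3(BJ)/def2-SVP, 4.5 eV, is smaller than the gap from the HOMO of partner B to the LUMO of partner A at B3LYP-D3(BJ)/def2-SVP, 6.5 eV. Does charge actually pass between the partners? We need one convention here: by bond order is meant the Wiberg bond order in the IAO basis, by charge the IAO charge, at B3LYP-D3(BJ)/def2-SVP. Partner A has given up 0.18 e of charge at the transition state, and partner B has taken up 0.18 e of charge at the transition state.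

Next we turn to the geometry. The optimised saddle point has C6-N4 at 2.30 Å and S3-C2 at 2.50 Å at the transition state. Beside these we write C6-N4 measuring 1.37 Å at the product end of the path and S3-C2 measuring 1.74 Å. And the electronic picture of each new bond? C6-N4 has covered 14% of the way to its product bond order at the transition state, and S3-C2 has covered 22% of the way to its product bond order. What has become of the two drawn triple bonds at that point? The structure carries a C6-N9 bond order of 2.30 and an N4-C2 bond order of 2.63. So where does the saddle point lie between the two ends? The two forming bonds have made 18% of their change in bond order on average, and the saddle point is early. Is there an intermediate on the way? The path runs in one stage.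

Now for the energies. Barriers are counted from the complex of the two partners; unless something else is named they are given in electronic energy, in the gas phase, at ωB97X-D/def2-TZVP//B3LYP-D3(BJ)/def2-SVP. The climb comes out as a 10.0 kcal/mol barrier in electronic energy above the complex of the two partners at ωB97X-D/def2-TZVP//B3LYP-D3(BJ)/def2-SVP in the gas phase. The step ends with a -62.3 kcal/mol reaction energy in electronic energy between the minima at the two ends of the path at ωB97X-D/def2-TZVP//B3LYP-D3(BJ)/def2-SVP in the gas phase.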